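Start with what sits on the reacting atoms in `[CH:5]#[N+:1][NH-:8].COC(OC)[C:7]#[CH:2]>>COC(OC)[c:7]1[cH:5][n:1][nH:8][cH:2]1`. On the dipole, C5 carries one hydrogen and N8 carries one hydrogen. Neither end bears a carbon group. N1 stands between them with a formal plus charge, and N8 has the formal minus. On the alkyne, C2 is the open end with its one hydrogen, while C7 bears the acetal carbon with its two methoxy groups. That acetal carbon is one bond away from the reacting atoms and stays untouched. Two bonds form, C5-C7 and N8-C2, so a five-membered ring closes with the acetal group on C7.

As drawn, from left to right, this step is a 1,3-dipolar cycloaddition of a nitrile imine to an alkyne.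

From the structures alone, the forecaster reasoned that a dipole bearing hydrogens alone would be highly energetic and very reactive, with a small gap to the alkyne's orbitals. It thought the two acetal oxygens would lower the alkyne's empty orbital a little, and that this would speed attack by the dipole carbon. It judged that the orientation drawn would be somewhat less well matched, and that this would push the barrier up a little. The forecaster reasoned that trading a high-energy dipole and a triple bond for two new bonds and a pyrazole ring would release a very large amount of energy.

Now for the calculation, and the question of how high the climb is. Energies are given in electronic energy at ωB97M-V/def2-TZVP//B3LYP-D3(BJ)/def2-SVP in the gas phase and a barrier is counted from the separated molecules, unless something else is named. On that footing, the saddle point comes with a barrier of 6.6 kcal/mol at ωB97M-V/def2-TZVP//B3LYP-D3(BJ)/def2-SVP in the gas phase, in electronic energy, above the separated molecules. As for the height of the climb, the blind forecast of 10.0 kcal/mol for the barrier in electronic energy above the separated molecules at ωB97M-V/def2-TZVP//B3LYP-D3(BJ)/def2-SVP in the gas phase lies 3.4 kcal/mol over the calculated value.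

That same saddle point can be quoted in several kinds of energy, each of them correct. A molecule keeps some vibration even when it is as cold as it can get, and that vibration carries energy. Once that term is included, the calculation has a barrier of 7.7 kcal/mol at ωB97M-V/def2-TZVP//B3LYP-D3(BJ)/def2-SVP in the gas phase, in electronic energy with zero-point energy, above the separated molecules. Enthalpy is the next kind, with a barrier of 7.2 kcal/mol at ωB97M-V/def2-TZVP//B3LYP-D3(BJ)/def2-SVP in the gas phase, in enthalpy, above the separated molecules. Moving on to free energy brings a barrier of 19.0 kcal/mol at ωB97M-V/def2-TZVP//B3LYP-D3(BJ)/def2-SVP in the gas phase, in free energy (harmonic, 1 atm), above the separated molecules. A separate handling of the low modes brings a barrier of 19.5 kcal/mol at ωB97M-V/def2-TZVP//B3LYP-D3(BJ)/def2-SVP in the gas phase, in free energy (low modes after Grimme, 1 atm), above the separated molecules. The standard state is the remaining choice, and here the calculation has a barrier of 17.1 kcal/mol at ωB97M-V/def2-TZVP//B3LYP-D3(BJ)/def2-SVP in the gas phase, in free energy (harmonic, 1 M), above the separated molecules. Its counterpart with the low modes handled separately is a barrier of 17.6 kcal/mol at ωB97M-V/def2-TZVP//B3LYP-D3(BJ)/def2-SVP in the gas phase, in free energy (low modes after Grimme, 1 M), above the separated molecules.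

The method can be swapped while the structures stay put. On the geometries optimised at B3LYP-D3(BJ)/def2-SVP, the saddle point's and those of the minima on both sides, the barrier in electronic energy above the separated molecules in the gas phase comes to 3.6 kcal/mol at B3LYP-D3(BJ)/def2-SVP, 5.8 kcal/mol at M06-2X/6-311+G(d,p), 4.6 kcal/mol at M06-2X/6-31G(d) and 6.6 kcal/mol at ωB97M-V/def2-TZVP. Set against the method that made the geometries, the two other methods compare like this. With B3LYP-D3(BJ)/def2-SVP as the reference, M06-2X/6-311+G(d,p)//B3LYP-D3(BJ)/def2-SVP gives a barrier, counted from the separated molecules, that is 2.2 kcal/mol higher, in electronic energy in the gas phase. With B3LYP-D3(BJ)/def2-SVP as the reference, M06-2X/6-31G(d)//B3LYP-D3(BJ)/def2-SVP moves the barrier, counted from the separated molecules, by no more than 1.0 kcal/mol, in electronic energy in the gas phase: the two values count as about the same.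

Solvent is the remaining setting, and acetonitrile comes up here in two treatments. At B3LYP-D3(BJ)/def2-SVP, in electronic energy, a conductor-like polarizable continuum model of acetonitrile in place of the gas phase raises the barrier, counted from the separated molecules, by 2.8 kcal/mol. For its second treatment, at B3LYP-D3(BJ)/def2-SVP, in electronic energy, the SMD (solvation model based on density) continuum model of acetonitrile in place of the gas phase raises the barrier, counted from the separated molecules, by 1.9 kcal/mol. Toluene also comes in two treatments. At B3LYP-D3(BJ)/def2-SVP, in electronic energy, a conductor-like polarizable continuum model of toluene in place of the gas phase raises the barrier, counted from the separated molecules, by 1.6 kcal/mol. In the other one, at B3LYP-D3(BJ)/def2-SVP, in electronic energy, the SMD (solvation model based on density) continuum model of toluene in place of the gas phase moves the barrier, counted from the separated molecules, by 0.8 kcal/mol: the two values count as about the same.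

That leaves where the step leads. The path has a reaction energy of -105.2 kcal/mol at B3LYP-D3(BJ)/def2-SVP in the gas phase, in electronic energy, between the minima at the two ends of the path. It also has a reaction energy of -108.5 kcal/mol at ωB97M-V/def2-TZVP//B3LYP-D3(BJ)/def2-SVP in the gas phase, in electronic energy, between the minima at the two ends of the path. The step has a reaction energy of -114.2 kcal/mol at ωB97M-V/def2-TZVP//B3LYP-D3(BJ)/def2-SVP in the gas phase, in electronic energy, between the separate, relaxed molecules of the two sides. The blind forecast of -82.0 kcal/mol for the reaction energy in electronic energy between the separate, relaxed molecules of the two sides at ωB97M-V/def2-TZVP//B3LYP-D3(BJ)/def2-SVP in the gas phase lies 32.2 kcal/mol over the calculated value.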